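`CC(C)[CH2:9][CH2:3][NH2:6]`

C3-C9 breaks, C3-H3 breaks, C9-H3 forms. That is my list for `CC(C)[CH2:9][CH2:3][NH2:6]>>[NH2+:6]=[CH-:3].CC(C)[CH3:9]`. I start from `CC(C)[CH2:9][CH2:3][NH2:6]`. C3 carries the amino nitrogen N6, the hydrogen H3 and the methylene carbon C9. C9 leads on to the isopropyl end of the chain. H3 leaves C3 and lands on C9, the very neighbour that C3 lets go of. Two fragments come out. One is `CC(C)[CH3:9]`, where C9 has become a methyl group. The other is `[NH2+:6]=[CH-:3]`, drawn with a positive charge on N6 and a negative charge on C3. In the drawing, C3-N6 rises to a double bond.

Now the saddle point. C3, H3 and C9 are the corners of a three-membered ring of reacting atoms there. N6 stands outside that ring, and with it the bond C3-N6.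

What is open? How high is the barrier for this hydrogen shift with loss of the carbon-carbon bond? What does the reaction energy come to? And how does the barrier differ when other levels are applied to the same optimised structures?

I need a convention before any energy: the level is B3LYP-D3(BJ)/def2-SVP in the gas phase and the energies are given in electronic energy, unless something else is named; a barrier is counted from the minimum at the reactant end of the path. At the geometry's own level I find a barrier of 96.4 kcal/mol in electronic energy above the minimum at the reactant end of the path at B3LYP-D3(BJ)/def2-SVP in the gas phase. The two ends of the path are separated by a 53.3 kcal/mol reaction energy in electronic energy between the minima at the two ends of the path at B3LYP-D3(BJ)/def2-SVP in the gas phase.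

I take the other levels by name. I begin with the one that leaves out the dispersion term, and it yields a barrier of 96.3 kcal/mol in electronic energy above the minimum at the reactant end of the path at B3LYP/def2-SVP//B3LYP-D3(BJ)/def2-SVP in the gas phase. On that term itself: at B3LYP-D3(BJ)/def2-SVP, in electronic energy, the D3(BJ) dispersion term moves the barrier, counted from the minimum at the reactant end of the path, by 0.1 kcal/mol, which counts as about the same. The products here lie at a 51.6 kcal/mol reaction energy in electronic energy between the minima at the two ends of the path at B3LYP/def2-SVP//B3LYP-D3(BJ)/def2-SVP in the gas phase.

Next level, as a single point on each of the optimised structures. The calculation gives a barrier of 97.7 kcal/mol in electronic energy above the minimum at the reactant end of the path at M06-2X/def2-TZVP//B3LYP-D3(BJ)/def2-SVP in the gas phase. As for the shift, set against B3LYP-D3(BJ)/def2-SVP, M06-2X/def2-TZVP//B3LYP-D3(BJ)/def2-SVP raises the barrier, counted from the minimum at the reactant end of the path, by 1.3 kcal/mol, both in electronic energy in the gas phase. For the products I note a 53.7 kcal/mol reaction energy in electronic energy between the minima at the two ends of the path at M06-2X/def2-TZVP//B3LYP-D3(BJ)/def2-SVP in the gas phase.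

One level remains. Its answer for the saddle point is a barrier of 97.2 kcal/mol in electronic energy above the minimum at the reactant end of the path at ωB97M-V/def2-TZVP//B3LYP-D3(BJ)/def2-SVP in the gas phase. Between the end minima it has a 52.2 kcal/mol reaction energy in electronic energy between the minima at the two ends of the path at ωB97M-V/def2-TZVP//B3LYP-D3(BJ)/def2-SVP in the gas phase. And the shift: set against B3LYP-D3(BJ)/def2-SVP, ωB97M-V/def2-TZVP//B3LYP-D3(BJ)/def2-SVP moves the barrier, counted from the minimum at the reactant end of the path, by 0.8 kcal/mol, which counts as about the same, both in electronic energy in the gas phase.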